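What did the forecaster have in front of it? The drawing was `[H]/N=C(/C)C1C[CH:2]1[CH:5]=[O:7]>>[O+:7]#[C-:5].[H]/N=C(/C)C1C[CH2:2]1`. The forecaster thought of a unimolecular decarbonylation of an aldehyde. It reasoned that C5 would leave C2 and that H5 would slide across to C2 in one concerted event.

What does the drawing itself settle? C2 belongs to a three-membered ring and carries the formyl group, made up of C5, H5 and O7. The neighbouring ring carbon bears the imine group. On the right of the arrow, the former H5 sits on C2, and C5 and O7 have left as carbon monoxide. So C2-H5 forms, while C5-H5 and C2-C5 break. The drawing leaves open how high the barrier stands, how long these bonds are at the transition state, and where that state lies on the path.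

On those open questions there are only expectations at this stage. The forecaster pictured C2, C5 and H5 as a tight triangle at the transition state. It reasoned that the step would be forbidding because the hydrogen would have to bridge two carbons during the cleavage of a strong carbon-carbon bond. The forecaster expected a barrier in the range of simple aldehyde decarbonylations. C2-C5 should be stretched well beyond a normal single bond. H5 should stand between the two carbons, with C5-H5 lengthened from its normal value. The forecaster concluded that both bonds would be substantially broken with carbon monoxide still incomplete, and that the transition state would be central.

Each of these claims can be tested, beginning with the carbon-carbon bond. What distances does C2-C5 have? The optimised structures have a C2-C5 distance of 1.49 Å at the reactant end of the path and a C2-C5 distance of 2.10 Å at the transition state. The forecast of 2.10 Å for C2-C5 is exactly the calculated value and counts as a hit.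

The bond to the migrating hydrogen is the next thing to check. The computed path has a C5-H5 distance of 1.12 Å at the reactant end of the path and a C5-H5 distance of 1.10 Å at the transition state. On that distance, the forecast of 1.45 Å for C5-H5 is 0.35 Å longer than the calculated value.

And where does H5 stand relative to its new partner? The saddle point has a C2-H5 distance of 1.73 Å, and the finished bond has a C2-H5 distance of 1.09 Å at the product end of the path. C2-H5 at the transition state, 1.73 Å, is longer than C5-H5, 1.10 Å.

Distances leave open how much of each bond remains, so a second measure is needed. Charges are IAO charges and bond orders are Wiberg bond orders in the IAO basis, at B3LYP-D3(BJ)/def2-SVP. The saddle point carries a C2-C5 bond order of 0.62 at the transition state, a C5-H5 bond order of 0.81 and a C2-H5 bond order of 0.08. The oxygen end of the formyl group shows a C5-O7 bond order of 2.13.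

How far has each bond come on its own scale? C2-C5 stands at 40% of its change in bond order, while C5-H5 stands at 10% of its change in bond order. For the bond being made, C2-H5 stands at 8% of its change in bond order. Across the step, the three forming and breaking bonds have made 19% of their change in bond order on average. The calculation adds a synchronicity of 0.47 at the transition state, and along the path the bonds change in one stage. As to where the saddle point stands on the path, the blind forecast that the transition state would be central does not hold: this is an early transition state.

What do the atoms carry meanwhile? The calculation places 0.09 e on H5 at the reactant end of the path and 0.28 e on H5 at the transition state. Beside these stand -0.17 e on C2 at the reactant end of the path and -0.31 e on C2 at the transition state.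

That leaves the cost of the step. Unless something else is named, an energy here is an electronic energy at ωB97M-V/def2-TZVP on geometries from B3LYP-D3(BJ)/def2-SVP in the gas phase, and a barrier is counted from the minimum at the reactant end of the path. The step comes with a reaction energy in electronic energy between the minima at the two ends of the path at ωB97M-V/def2-TZVP//B3LYP-D3(BJ)/def2-SVP in the gas phase that comes to 2.6 kcal/mol. And how high is the saddle point? The climb comes out as a barrier of 88.8 kcal/mol in electronic energy above the minimum at the reactant end of the path at ωB97M-V/def2-TZVP//B3LYP-D3(BJ)/def2-SVP in the gas phase. The blind forecast of 76.0 kcal/mol for the barrier in electronic energy above the minimum at the reactant end of the path at ωB97M-V/def2-TZVP//B3LYP-D3(BJ)/def2-SVP in the gas phase lies 12.8 kcal/mol under the calculated value.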